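Which bonds have to be made and broken in `CO/[C:1]([CH:2]=[CH2:9])=[CH:4]/[CH:3]=[C:8]=O>>CO[C:1]1=[CH:2][CH2:9][C:8](=O)[CH:3]=[CH:4]1`? C8-C9 is the one new bond, joining the ketene carbon to the methylene end of the vinyl group. No drawn bond breaks. The other changes are changes of order: C3-C4 rises to a double bond, and C1-C2 rises to a double bond. C8-C3 drops to a single bond, C4-C1 drops to a single bond, and C2-C9 drops to a single bond. The methoxy group stays on C1, and the oxygen stays on C8. The drawn product holds a six-membered ring. All of this can be read off the structures, and none of it needs an energy.

The step drawn here, read from left to right, is a six-electron ring closure of a dienylketene to a cyclohexa-2,4-dienone.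

A sceptic wants three things settled before trusting a single figure for this step. How high is the saddle point? From which starting point is that height measured? And what happens to the figure when the method for the energy changes while the geometries stay?

A figure needs its convention, and here energies are given in electronic energy at ωB97M-V/def2-TZVP//B3LYP-D3(BJ)/def2-SVP in the gas phase, unless something else is named, and a barrier is counted from the reactant at its lowest located minimum. With that stated, the step has a barrier in electronic energy above the reactant at its lowest located minimum at ωB97M-V/def2-TZVP//B3LYP-D3(BJ)/def2-SVP in the gas phase that comes to 16.4 kcal/mol.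

Which other starting point does the path offer? Followed down from the saddle point, the path ends on the reactant side in a minimum of its own, and a count can begin there as well. What number belongs to that count? The calculation has a barrier in electronic energy above the minimum at the reactant end of the path at ωB97M-V/def2-TZVP//B3LYP-D3(BJ)/def2-SVP in the gas phase that comes to 12.9 kcal/mol.

Next comes the method. Keep the structures, change how the energy is evaluated, and ask what comes out. On the geometries optimised at B3LYP-D3(BJ)/def2-SVP, the saddle point's and those of the minima on both sides, the barrier in electronic energy above the reactant at its lowest located minimum in the gas phase comes to 13.2 kcal/mol at B3LYP-D3(BJ)/def2-SVP, 15.0 kcal/mol at M06-2X/6-31G(d), 17.1 kcal/mol at M06-2X/def2-TZVP and 16.4 kcal/mol at ωB97M-V/def2-TZVP.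

How large is each change, measured against the method that produced the geometries? In electronic energy in the gas phase, the change from B3LYP-D3(BJ)/def2-SVP to M06-2X/6-31G(d)//B3LYP-D3(BJ)/def2-SVP raises the barrier, counted from the reactant at its lowest located minimum, by 1.9 kcal/mol. The remaining pairing needs the same comparison. In electronic energy in the gas phase, the change from B3LYP-D3(BJ)/def2-SVP to M06-2X/def2-TZVP//B3LYP-D3(BJ)/def2-SVP raises the barrier, counted from the reactant at its lowest located minimum, by 3.9 kcal/mol.

One question is left: where does the step lead? It ends at the ring of `COC1=CCC(=O)C=C1`. The calculation finds a -26.8 kcal/mol reaction energy in electronic energy between the minima at the two ends of the path at ωB97M-V/def2-TZVP//B3LYP-D3(BJ)/def2-SVP in the gas phase. For the same two ends there is also a -27.1 kcal/mol reaction energy in electronic energy between the minima at the two ends of the path at B3LYP-D3(BJ)/def2-SVP in the gas phase.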